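`[nH]1[c:2](cc(-c2cc(C(F)(F)F)cc(c2)C)n1)[NH:1][C:3](=[O:6])[c:5]1c(C)cc(C(O)=O)c[cH:7]1`

A: The part that moves is the bond C3-N1, which joins the carbonyl carbon C3 to N1, the nitrogen that carries H1 and the pyrazole carbon C2. `[nH]1[c:2](cc(-c2cc(C(F)(F)F)cc(c2)C)n1)[NH:1][C:3](=[O:6])[c:5]1c(C)cc(C(O)=O)c[cH:7]1`

B: The motion is a rotation about the bond from carbon to nitrogen of an N-aryl amide. C3 also holds a benzene ring through C5, with a methyl group on the ring carbon beside C5 and a carboxylic acid opposite C5.

A: Which atoms face O6 at each end?

B: In the starting form C2 stands on the side of O6, and in the final form H1 does.

A: Where do the figures come from?

B: A neural network potential named OrbMol v2 provided both geometries and energies.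

A: Given the drawing, the kind of step and a note on the starting form, and no number, the forecaster reasoned that turning C3-N1 broke the overlap between the nitrogen lone pair and the carbonyl, and took this as the main cost. It judged that the pyrazole on N1 competed for that lone pair and took a little off the barrier. It also judged that the methyl group beside C5 twisted the benzene ring out of the carbonyl plane, left the carbonyl hungrier for the nitrogen's electrons and added a little back, and it let these two effects cancel. It gave the starting geometry greater weight, picturing the pyrazole lying in the amide plane with its hydrogen-bearing ring nitrogen turned toward O6 in a hydrogen-bonded contact. It reasoned that this bent, moderately strong contact went unscreened in the gas phase and was lost at the top of the barrier, and it pushed its estimate upward for that. At the top of the barrier it pictured N1 pyramidalised, with its lone pair roughly in the carbonyl plane and C3-N1 stretched toward a single bond, held back a little by the electron demand of the carbonyl carbon.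

B: Now the calculation. OrbMol v2 was trained to match ωB97M-V/def2-TZVPD. The path runs from one form to the other across one top. Values are gas-phase electronic energy, counted from the first minimum. The turn costs a 14.1 kcal/mol barrier. The path was followed from one starting conformer. The end lies at 0.4 kcal/mol against the start, which counts as level.

A: What does the axis do?

B: C3-N1 is 1.38 Å in the starting form, 1.46 Å at the top of the barrier and 1.38 Å in the final form. C3-O6 passes from 1.21 Å through 1.20 Å at the top of the barrier to 1.21 Å.

A: And the nitrogen?

B: In the starting form the angle sum at N1 is 360°, at the top of the barrier about 335°, in the final form 357°.

A: How do the torsions run?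

B: The torsion O6-C3-N1-H1 passes from about 175° through 66° at the top of the barrier to about -5°. At the top of the barrier the dihedral angle O6-C3-N1-C2 comes to -58°; it is about 0° in the starting form and about -165° in the final form. At the top of the barrier C2 and H1 straddle the carbonyl plane and lean toward O6.

A: What else turns?

B: C2-N1 turns as well on the way. C3-C5 turns as well on the way. The departure from flat about C3-C5 is about 45° in the starting form, about 10° at the top of the barrier and about 55° in the final form.

A: Which route stays unexplored?

B: Just one of the two ways over the top was computed.

A: How did the forecast fare?

B: On the barrier the forecaster said 20.0 kcal/mol, which is 5.9 kcal/mol too high. The guess for the axis at the saddle point, 1.44 Å, was 0.02 Å too short.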